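Two bonds of `CC(C)(C)[C@@H:7]1[CH:5]=[CH:4][CH2:9][C:3](=O)[O:1]1` have to break: C9-C3 and C7-O1. No new bond forms; the change lies in the bonds that remain. C9-C4 rises to a double bond, C5-C7 rises to a double bond and O1-C3 rises to a double bond, while C4-C5 drops to a single bond. The ring as drawn has six atoms, O1, C3, C9, C4, C5 and C7, and the tert-butyl group stands on C7. Opening it leaves the diene `C=C/C=C\C(C)(C)C` and `O=C=O`.

The step drawn here, read from left to right, is a retro-hetero-Diels-Alder loss of carbon dioxide from a 3,6-dihydro-2-pyranone to a diene.

Where do the structures of this step come from? The saddle point and the minima on both sides were optimised at B3LYP-D3(BJ)/def2-SVP in the gas phase. Every other level here is a single point on those geometries, and there are two of them: M06-2X/6-311+G(d,p) and ωB97X-D/def2-SVP.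

What happens to the barrier when the energies of these structures are taken at another level? Barriers need a common footing: barriers are counted from the reactant at its lowest located minimum; unless something else is named they are given in electronic energy, in the gas phase, at B3LYP-D3(BJ)/def2-SVP. In the calculation, going from B3LYP-D3(BJ)/def2-SVP to M06-2X/6-311+G(d,p)//B3LYP-D3(BJ)/def2-SVP, in electronic energy in the gas phase, raises the barrier, counted from the reactant at its lowest located minimum, by 6.9 kcal/mol. The second single-point level comes next: going from B3LYP-D3(BJ)/def2-SVP to ωB97X-D/def2-SVP//B3LYP-D3(BJ)/def2-SVP, in electronic energy in the gas phase, raises the barrier, counted from the reactant at its lowest located minimum, by 8.3 kcal/mol.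

How high, then, does the saddle point stand at each level? With the saddle point and the minima on both sides kept as optimised at B3LYP-D3(BJ)/def2-SVP, the barrier in electronic energy above the reactant at its lowest located minimum in the gas phase comes to 48.3 kcal/mol at B3LYP-D3(BJ)/def2-SVP, 55.1 kcal/mol at M06-2X/6-311+G(d,p) and 56.5 kcal/mol at ωB97X-D/def2-SVP.

What remains is the energy of the whole step, from the ring to the two separate products. For it, the calculation gives a 7.8 kcal/mol reaction energy in electronic energy between the separate, relaxed molecules of the two sides at B3LYP-D3(BJ)/def2-SVP in the gas phase. Single points on those minima yield an 8.6 kcal/mol reaction energy in electronic energy between the separate, relaxed molecules of the two sides at M06-2X/6-311+G(d,p)//B3LYP-D3(BJ)/def2-SVP in the gas phase. The remaining level comes to a 12.0 kcal/mol reaction energy in electronic energy between the separate, relaxed molecules of the two sides at ωB97X-D/def2-SVP//B3LYP-D3(BJ)/def2-SVP in the gas phase.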